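Begin at the reactant end of the path, before any bond has started to change. Read the reaction as drawn: `Brc1ccc([CH2:7][OH:9])cc1.C[CH:5]=[O:6]>>Brc1ccc([CH:7]=[O:9])cc1.C[CH2:5][OH:6]`. As drawn, from left to right, this step is an uncatalysed transfer of two hydrogens from an alcohol to a carbonyl group.

What do you have in front of you? On the left stand two separate molecules. One is `OCc1ccc(Br)cc1`, a benzyl alcohol with a bromine on its benzene ring. The other is acetaldehyde, `CC=O`.

Look at the alcohol's carbon, C7. What does it carry? It carries the benzene ring, the oxygen O9, the hydrogen H7 and one further hydrogen, which has no label and stays where it is. O9 carries H9, the hydrogen of the hydroxyl group. The bromine sits on the ring carbon opposite the one that bears C7.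

Now turn to the partner. C5 is the carbonyl carbon of acetaldehyde. It bears a methyl group, a hydrogen of its own, and O6 through a double bond. O6 carries nothing else at this end of the path.

Which atoms change their partners? The two named hydrogens do. H7 moves from carbon to carbon, from C7 to C5. H9 moves from oxygen to oxygen, from O9 to O6. Two bonds form, H7-C5 and H9-O6. Two bonds break, H7-C7 and O9-H9.

And what happens between the heavy atoms? C7-O9 rises to a double bond, and C5-O6 drops to a single bond.

What stands on the right, then? You find `[O:9]=[CH:7]c1ccc(Br)cc1`, an aldehyde whose carbonyl carbon C7 is attached directly to the brominated ring, and `C[CH2:5][OH:6]`, ethanol, in which C5 bears the methyl group, the former H7, its original hydrogen and the hydroxyl oxygen O6. Count the groups on each side: the left has one alcohol and one carbonyl group, and the right has one alcohol and one carbonyl group. The two molecules have traded roles. The benzene ring, the bromine and the methyl group appear unchanged on both sides of the arrow.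

At B3LYP-D3(BJ)/def2-SVP in the gas phase: electronic energies, counted from the complex of the two partners; a bond's progress is the share made of its change in Wiberg bond order between the path's two ends. 30.2 kcal/mol up to the saddle point, -0.4 kcal/mol from end to end of the path. At the saddle point H7-C5 measures 1.35 Å (bond order 0.45), H9-O6 measures 1.21 Å (bond order 0.42), H7-C7 measures 1.35 Å (bond order 0.47) and O9-H9 measures 1.18 Å (bond order 0.45). On the mean the four forming and breaking bonds have come 48% of their way at the saddle point; the 93 steps of its class computed alike show a median of 51%, eight of ten between 48% and 53%: this step lies at the lower edge of that span, within a point of its end. Cut in two at their median reaction energy, +5.8 kcal/mol, these steps part so: the less uphill half has its saddle points at a median of 50%, the other half at 52%: in this class the bonds have come less far at the saddle points of the less uphill steps; this step is of the less uphill half. Its class beside two others computed alike, in the order of their median reaction energies; each gives that median and the median of how far the bonds have come at the saddle points: a retro-Diels-Alder loss of carbon dioxide from the bicyclic adduct of a 2-pyrone and an alkyne, 169 steps: -53.1 kcal/mol, 39%; a [2+2] cycloaddition of two ketenes to a cyclobutane-1,3-dione, 68 steps: -27.8 kcal/mol, 39%; this step's class, 93 steps: +5.8 kcal/mol, 51%. On a next step of this step's class allow for 3 points to either side of the class's median: eight of ten or more of its steps lie within that; less far the less uphill that next step is.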